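`C/[N:9]=[C:8](\C)[CH-:3][N+:7]#[C:2]c1ccoc1`

What changes in this ring closure when the 3-furyl group on C2 is replaced by a 4-bromophenyl group?

Start with what stays the same: the chain that reacts and the ring it becomes. For the 3-furyl member the reaction is drawn as `C/[N:9]=[C:8](\C)[CH-:3][N+:7]#[C:2]c1ccoc1>>C[n:9]1[c:8](C)[cH:3][n:7][c:2]1-c1ccoc1`, and for the 4-bromophenyl member as `C/[N:9]=[C:8](\C)[CH-:3][N+:7]#[C:2]c1ccc(Br)cc1>>C[n:9]1[c:8](C)[cH:3][n:7][c:2]1-c1ccc(Br)cc1`. In both reactants, N9 carries a methyl group and has a double bond to C8. C8 carries a methyl group of its own and is joined to C3, which bears a negative charge. C3 is joined to N7, which bears a positive charge and has a triple bond to C2. Each product has a five-membered ring. The one bond drawn as new is C2-N9.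

What differs is the group on C2. C2 gains a bond in this reaction: the change sits directly on a reacting atom. What happens to the barrier? How long is C2-N9 at each transition state? Where does each path end?

Take the barrier. Energies are given in electronic energy at ωB97M-V/def2-TZVP//B3LYP-D3(BJ)/def2-SVP in the gas phase, unless something else is named, and a barrier is counted from the minimum at the reactant end of the path. In the calculation, going from the 4-bromophenyl member to the 3-furyl member lowers the barrier in electronic energy above the minimum at the reactant end of the path at ωB97M-V/def2-TZVP//B3LYP-D3(BJ)/def2-SVP in the gas phase by 1.1 kcal/mol, from 2.3 kcal/mol to 1.2 kcal/mol.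

Now look at each saddle point. The bond to ask about is C2-N9, the new bond at the atom that carries the group. In the optimised structures, C2-N9 at the transition state of the 3-furyl member, 2.59 Å, is shorter than that bond at the transition state of the 4-bromophenyl member, 2.73 Å.

How far along the path does each saddle point lie? By bond order is meant the Wiberg bond order in the IAO basis, at B3LYP-D3(BJ)/def2-SVP, and the transition state is early in both members.

At the end of the path, the reaction energy in electronic energy between the minima at the two ends of the path at ωB97M-V/def2-TZVP//B3LYP-D3(BJ)/def2-SVP in the gas phase for the 4-bromophenyl member, -67.3 kcal/mol, and that for the 3-furyl member, -67.9 kcal/mol, are about the same.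

Does the C2-N9 distance go along with the barrier here?

In this pair the lower barrier in electronic energy above the minimum at the reactant end of the path at ωB97M-V/def2-TZVP//B3LYP-D3(BJ)/def2-SVP in the gas phase goes with the shorter C2-N9 distance at the transition state.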